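Start with what sits where, before you think about energies at all. Here is the step as drawn: `CC[N:1]=[N+:2]=[N-:9].N#CC[CH:6]=[CH2:4]>>CC[N:1]1[N:2]=[N:9][C@H:6](CC#N)[CH2:4]1`. Partner A is `CC[N:1]=[N+:2]=[N-:9]`, which bears N1, N2 and N9, and partner B is `[CH2:4]=[CH:6]CC#N`, which bears C4 and C6. Look at the ends of the nitrogen chain: N1 carries the ethyl group, while N9 at the far end carries no group. N2 stands between them with the formal positive charge, and N9 has the formal negative charge. Now look at the alkene: C6 bears the cyanomethyl group, and C4 is a bare methylene end.

The step drawn here, read from left to right, is a 1,3-dipolar cycloaddition of an azide to an alkene.

Which bonds have to change? Two bonds form, N1-C4 and N9-C6. In the same step, C4-C6 drops to a single bond and N1-N2 drops to a single bond. The product on the right is a ring of five atoms.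

Before you go on, fix one term: by bond order is meant the Wiberg bond order in the IAO basis, by charge the IAO charge, at B3LYP-D3(BJ)/def2-SVP.

What would you predict from the drawing alone? The forecaster thought that the step would be slow. It reasoned that neither partner would bring a strongly shifted frontier orbital, and it judged that the cyanomethyl group would do little through one saturated carbon. One would expect N9-C6 to stay the longer bond because it closes on the substituted carbon, and one would expect N1-C4 at the methylene end to be further along.

So what does the saddle point look like? The optimised structure has 2.11 Å for N1-C4 and 2.17 Å for N9-C6 at the transition state. The forecast of 2.15 Å for N1-C4 was 0.04 Å too long, which counts as a hit. The forecast of 2.30 Å for N9-C6 was 0.13 Å too long, which counts as a hit. For scale, set beside these N1-C4 at 1.46 Å at the product end of the path and N9-C6 at 1.49 Å.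

How far has each new bond come? The bond order of N1-C4 at the transition state, 0.35, and that of N9-C6, 0.35, are about the same. Counted as progress, N1-C4 has made 36% of its change in bond order at the transition state, and N9-C6 has made 35% of its change in bond order. The blind forecast that N1-C4 would be further along than N9-C6 at the transition state does not hold: at the transition state, N1-C4 and N9-C6 are about equally far along.

Does one bond wait for the other? The path runs in one stage, and along the path N1-C4 and N9-C6 change together. And where between the two ends does this point lie? The saddle point is early, and on average the two forming bonds stand at 36% of their change in bond order at the transition state.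

Does either partner hand electrons to the other on the way there? The calculation finds a net charge of -0.01 e on partner A at the transition state and a net charge of 0.01 e on partner B at the transition state.

Now you can ask how high the climb is. The level is PBE0-D3(BJ)/def2-TZVP//B3LYP-D3(BJ)/def2-SVP in the gas phase, the energies are given in electronic energy and a barrier is counted from the complex of the two partners, unless something else is named. For this step you get a barrier of 18.6 kcal/mol at PBE0-D3(BJ)/def2-TZVP//B3LYP-D3(BJ)/def2-SVP in the gas phase, in electronic energy, above the complex of the two partners. The blind forecast of 24.0 kcal/mol for the barrier in electronic energy above the complex of the two partners at PBE0-D3(BJ)/def2-TZVP//B3LYP-D3(BJ)/def2-SVP in the gas phase was 5.4 kcal/mol too high.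

What does it cost to bend each partner into its shape at the saddle point? The electronic distortion energy of partner A at B3LYP-D3(BJ)/def2-SVP in the gas phase, 21.2 kcal/mol, is larger than that of partner B, 7.3 kcal/mol. Once bent, the two partners meet with an electronic interaction energy of -17.9 kcal/mol between the two distorted partners at the transition state at B3LYP-D3(BJ)/def2-SVP in the gas phase.

And where does the step end, once the ring has closed? Its balance is a -27.7 kcal/mol reaction energy at PBE0-D3(BJ)/def2-TZVP//B3LYP-D3(BJ)/def2-SVP in the gas phase, in electronic energy, between the minima at the two ends of the path.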